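Bonds to settle in `C[C@H:7]1[O:3][C:9](=O)[CH2:5][CH:4]=[C:1]1c1ccccc1F>>C/[CH:7]=[C:1](\c1ccccc1F)[CH:4]=[CH2:5].O=[C:9]=[O:3]`: C5-C9 breaks, C7-O3 breaks, and no atom pair ends up joined that was unjoined in the reactant. As drawn, from left to right, this step is a retro-hetero-Diels-Alder loss of carbon dioxide from a 3,6-dihydro-2-pyranone to a diene. Notes to self, reactant first. It is `C[C@H:7]1[O:3][C:9](=O)[CH2:5][CH:4]=[C:1]1c1ccccc1F`, a six-membered ring of C7, O3, C9, C5, C4 and C1. C9 is the carbonyl carbon of a cyclic ester: it holds an exocyclic oxygen by a double bond and ring oxygen O3 by a single bond. O3 links C9 to C7. C7 is a stereocentre bearing a methyl group and a hydrogen, and it is bonded to C1. C1 carries a phenyl ring with fluorine ortho to the point of attachment, and it is doubly bonded to C4. C4 bears one hydrogen. C5 is a methylene between C4 and C9. Cutting C5-C9 and C7-O3 opens the ring at two places and gives two molecules. O3-C9 rises to a double bond, and C9 now bears two doubly bonded oxygens: that is `O=C=O`. On the carbon side, C5-C4 rises to a double bond and C1-C7 rises to a double bond, while C4-C1 drops to a single bond. That carbon piece is `[CH2:5]=[CH:4]/[C:1](=[CH:7]/C)c1ccccc1F`, with C5 now a terminal methylene and C7 an alkene carbon bearing the methyl group and its hydrogen. One level throughout, B3LYP-D3(BJ)/def2-SVP, geometries and harmonic frequencies included; 298.15 K, an ideal gas at 1 atm; in this class one molecule passes through the saddle point; each barrier is taken from the reactant at its lowest located minimum. Three terms lead from the electronic barrier to the free energy of activation: zero-point energy, thermal enthalpy, and minus the temperature times the entropy, each as a change. This step's barrier goes from 35.9 kcal/mol in electronic energy to 33.3 kcal/mol in free energy: by -2.6 kcal/mol. The entropy term alone comes to -0.2 kcal/mol: a single molecule keeps its translation and nearly all its rotation on the way to the saddle point. In the 491 steps counted for this class the median correction is -2.2 kcal/mol, four in five from -2.9 kcal/mol to -1.4 kcal/mol; this step's correction lies inside that range. For a further step of the class: its electronic barrier less 2.2 kcal/mol, margin 0.8 kcal/mol: enough in at least four of five counted steps. Here: 35.9 kcal/mol less 2.2 kcal/mol leaves 33.7 kcal/mol, against 33.3 kcal/mol computed: 0.4 kcal/mol apart, inside the margin.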